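The forecaster could see the two structures, the bonds that change, the level and the medium. It could see no number of the calculation. The step as drawn is `Br/[CH:2]=[CH:1]/[CH:4]=[CH2:9].Fc1ccc(C[CH:7]=[O:3])cc1>>Fc1ccc(C[C@H:7]2[C@H:2](Br)[CH:1]=[CH:4][CH2:9][O:3]2)cc1`.

As drawn, from left to right, this step is a hetero-Diels-Alder reaction of a diene with a heterodienophile.

Partner A is `[CH2:9]=[CH:4]/[CH:1]=[CH:2]/Br`, which bears C1, C2, C4 and C9, and partner B is `[O:3]=[CH:7]Cc1ccc(F)cc1`, which bears O3 and C7. C2 carries the bromine, and C7 is the carbonyl carbon with the fluorobenzyl group on it. C2-C7 and C9-O3 form and close a ring of six atoms. C1-C4 rises to a double bond, while C2-C1, C4-C9 and C7-O3 drop to single bonds.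

What barrier would the structures suggest? The forecaster reasoned that a carbonyl group is a poor dienophile for an electronically unactivated diene. It thought the bromine on C2 would leave the diene not strongly activated. The forecaster expected a barrier above that of an all-carbon cycloaddition with an activated partner, since no catalyst or polar medium would stabilise a build-up of charge.

How long should the two new bonds be at the transition state? The forecaster reasoned that C7 was the electrophilic site. It thought the bromine lone pairs would push density onto C2 and make that end the more nucleophilic one, which is probably mistaken, since such donation enriches C1 and the far end, C9, instead. The forecaster expected C2-C7 to be the more advanced bond. C9-O3 would join an electron-rich oxygen to a comparatively electron-rich diene end, and it should stay noticeably longer.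

Where should the transition state sit along the path? The forecaster concluded from the barrier it expected and an exothermicity it thought modest that the transition state would be central.

Now the barrier itself. What follows is electronic energy at PBE0-D3(BJ)/def2-TZVP on geometries from B3LYP-D3(BJ)/def2-SVP in the gas phase, with each barrier counted from the separated molecules, wherever nothing else is named. Level after level on the same structures (the saddle point and the minima on both sides, from B3LYP-D3(BJ)/def2-SVP), the barrier in electronic energy above the separated molecules in the gas phase reads 17.1 kcal/mol at B3LYP-D3(BJ)/def2-SVP, 15.6 kcal/mol at PBE0-D3(BJ)/def2-SVP, 23.7 kcal/mol at ωB97M-V/def2-TZVP, 25.8 kcal/mol at ωB97X-D/def2-TZVP and 19.5 kcal/mol at PBE0-D3(BJ)/def2-TZVP. The blind forecast of 28.0 kcal/mol for the barrier in electronic energy above the separated molecules at PBE0-D3(BJ)/def2-TZVP//B3LYP-D3(BJ)/def2-SVP in the gas phase turned out 8.5 kcal/mol too high.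

The step as a whole comes to a -32.9 kcal/mol reaction energy at PBE0-D3(BJ)/def2-TZVP//B3LYP-D3(BJ)/def2-SVP in the gas phase, in electronic energy, between the separate, relaxed molecules of the two sides.

What does a continuum medium do to the barrier? For the polar case, the barrier, counted from the separated molecules, rises by 2.7 kcal/mol on the way from the gas phase into the SMD (solvation model based on density) continuum model of acetonitrile, at B3LYP-D3(BJ)/def2-SVP, in electronic energy. For the other medium, the barrier, counted from the separated molecules, rises by 2.0 kcal/mol on the way from the gas phase into the SMD (solvation model based on density) continuum model of toluene, at B3LYP-D3(BJ)/def2-SVP, in electronic energy.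

Next come the new bonds, one at a time. The finished ring has C2-C7 measuring 1.53 Å at the product end of the path, and the saddle point has C2-C7 measuring 2.10 Å at the transition state. The forecast of 2.02 Å for C2-C7 turned out 0.08 Å too short, which counts as a hit.

The carbon-oxygen closure reads the same way: the ring shows C9-O3 measuring 1.41 Å at the product end of the path, and the optimised saddle point shows C9-O3 measuring 1.99 Å at the transition state. The forecast of 2.35 Å for C9-O3 turned out 0.36 Å too long.

Which way does charge move between the partners? By bond order is meant the Wiberg bond order in the IAO basis, by charge the IAO charge, at B3LYP-D3(BJ)/def2-SVP. On the orbital side, the gap from the HOMO of partner A to the LUMO of partner B at B3LYP-D3(BJ)/def2-SVP, 5.6 eV, and the gap from the HOMO of partner B to the LUMO of partner A at B3LYP-D3(BJ)/def2-SVP, 5.4 eV, are about the same. At the saddle point, partner A has given up 0.17 e of charge at the transition state, and partner B has taken up 0.17 e of charge at the transition state. The path opens with C9 with a charge of -0.26 e at the reactant end of the path and reaches the saddle point with C9 with a charge of -0.11 e at the transition state. For the carbonyl oxygen, the path opens with O3 with a charge of -0.38 e at the reactant end of the path and reaches the saddle point with O3 with a charge of -0.43 e at the transition state.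

How far have the bonds come, then? The bond order of C2-C7 at the transition state, 0.44, is larger than that of C9-O3, 0.38. Around the old diene frame the saddle point has a C2-C1 bond order of 1.40 at the transition state, a C1-C4 bond order of 1.43 and a C4-C9 bond order of 1.44. The carbonyl group shows a C7-O3 bond order of 1.44. Along the path the bonds change in one stage. In the calculation, C2-C7 stands at 45% of its change in bond order at the transition state, and C9-O3 stands at 39% of its change in bond order. On average the two forming bonds stand at 42% of their change in bond order. The blind forecast that the transition state would be central holds: the transition state is central.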